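Which bonds have to be made and broken, label by label, in `C1CC1[N+:2](=[CH2:7])[O-:5].C1[CH:4]=[CH:9]1>>C1CC1[N:2]1[CH2:7][C@H:4]2C[C@H:9]2[O:5]1`? The step drawn here, read from left to right, is a 1,3-dipolar cycloaddition of a nitrone to an alkene.

Two bonds form: C7-C4 and O5-C9. Each of them joins one molecule to the other. C7-N2 drops to a single bond, and C4-C9 drops to a single bond. As drawn, no bond breaks: every pair of atoms bonded in the reactants is still bonded in the product.

What is the nitrone, atom by atom? Its carbon end, C7, is a methylene group doubly bonded to N2. N2 carries a formal positive charge and holds O5, which carries a formal negative charge. N2 also bears a cyclopropyl group, a saturated three-membered ring attached through one of its carbons. None of the bonds of that ring changes as drawn.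

What is the other molecule? It is cyclopropene, a three-membered ring in which C4 and C9 are joined by the double bond. Each of these two carbons bears one hydrogen, and the third ring atom is a methylene carbon. C4 and C9 carry the same groups as drawn.

What is new in the product? The two new bonds close a five-membered ring through N2, C7, C4, C9 and O5, and this ring shares C4-C9 with the three-membered ring of the former cyclopropene. N2 and O5 are now neutral, N2 keeps its cyclopropyl group, and C4 and C9 are stereocentres.

The geometries come from B3LYP-D3(BJ)/def2-SVP; the barriers, electronic energies in the gas phase, count from the complex of the two partners. This step's numbers are for its endo transition state, which lies above the exo one. The two molecules first bind to a complex that lies 5.6 kcal/mol below them at B3LYP-D3(BJ)/def2-SVP; from the separated molecules the saddle point stands at 1.9 kcal/mol: the barriers here count from the complex, where the climb starts. The depth of the complex is no sharp number here: in a double-zeta basis close partners borrow each other's basis functions, and that lowers both the complex and the transition state by a few kcal/mol against the separated molecules.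

This step's barrier is 7.5 kcal/mol at B3LYP-D3(BJ)/def2-SVP and 9.6 kcal/mol at B3LYP-D3(BJ)/def2-TZVP: it moves by +2.1 kcal/mol. Among the 386 steps of its class computed alike the median move is +2.5 kcal/mol; between +1.7 kcal/mol and +3.1 kcal/mol lie eight of ten: this step lies inside that span. A next step of this class computed alike: its barrier at B3LYP-D3(BJ)/def2-SVP plus the class's median, give or take 0.8 kcal/mol, is what to expect at B3LYP-D3(BJ)/def2-TZVP: it held in eight of ten or more of these steps. On this step itself 7.5 kcal/mol with the median added gives 10.0 kcal/mol, 0.4 kcal/mol from the 9.6 kcal/mol at B3LYP-D3(BJ)/def2-TZVP: within that allowance; taken as it is, the barrier at B3LYP-D3(BJ)/def2-SVP misses that at B3LYP-D3(BJ)/def2-TZVP by 2.1 kcal/mol; this step is one of the 386 steps counted.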